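`C[C:2](=[O:9])[C@H:8](c1ccncc1)[SiH3:1]>>C/[C:2]([O:9][SiH3:1])=[CH:8]/c1ccncc1`

`C[C:2](=[O:9])[C@@H:8](c1ccoc1)[SiH3:1]>>C/[C:2]([O:9][SiH3:1])=[CH:8]/c1ccoc1`

Read from left to right, both reactions drawn here are of one class: each is a 1,3-shift of a silyl group from carbon to oxygen.

The 4-pyridyl member and the 3-furyl member start from one frame. C2 is a ketone carbon: it carries a methyl group, is double-bonded to O9 and is joined to C8. C8 carries one hydrogen, a silyl group through Si1, and a ring. The bond changes are the same in both reactions. Si1-O9 forms and Si1-C8 breaks. In the same step, C8-C2 rises to a double bond and C2-O9 drops to a single bond. The one group changed from one member to the other is the ring. In the 4-pyridyl member it has six atoms, one of them nitrogen, and that nitrogen stands opposite the point of attachment. In the 3-furyl member it has five atoms, one of them oxygen, and one carbon separates that oxygen from the point of attachment. The ring is bonded directly to C8, an atom of the bond that breaks. Each product is a silyl enol ether: C2 bears the methyl group and O9, the silyl group sits on O9, and C8 bears its hydrogen and the ring.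

Both media are asked on one set of geometries, optimised in the gas phase; the barriers are told in electronic energy, all of them at B3LYP-D3(BJ)/def2-SVP; for either member a barrier is the height above the reactant at its lowest located minimum; a gap is called only where it is larger than 1.0 kcal/mol. For the 4-pyridyl member the barrier in the gas phase is 30.6 kcal/mol, for the 3-furyl member it is 31.9 kcal/mol; the 4-pyridyl member's is the lower by 1.3 kcal/mol. The 4-pyridyl member comes to a barrier of 30.6 kcal/mol in a conductor-like polarizable continuum model of acetonitrile, the 3-furyl member to one of 32.1 kcal/mol, a gap of 1.5 kcal/mol with the 4-pyridyl member as the lower. The barriers move by 0.0 kcal/mol for the 4-pyridyl member and by +0.2 kcal/mol for the 3-furyl member between the gas phase and the conductor-like model of acetonitrile; the gap, the 3-furyl member's barrier less the 4-pyridyl member's, goes from +1.3 kcal/mol to +1.5 kcal/mol: a move of 0.2 kcal/mol. Among 196 counted pairs that 185 reactions of the class form, 0.8 kcal/mol is the median size of a barrier's move and 0.5 kcal/mol that of a gap's; eight of ten gaps move by 0.9 kcal/mol or less; among the 127 pairs with a called gap in the gas phase the order is the same in the conductor-like model of acetonitrile for 114, the other way round for none and too close to call for 13; this pair is one of those counted. Turning to a further pair of the class, the estimate of the gap in the conductor-like model of acetonitrile is the gap in the gas phase, to within 0.9 kcal/mol in eight cases of ten; the barriers themselves move somewhat further: 0.8 kcal/mol in the median against 0.5 kcal/mol, less than twice as far; none of these numbers says how accurate the continuum model is. This pair's own move of the gap, 0.2 kcal/mol, lies within the 0.9 kcal/mol of eight in ten; and the order stands: the lower barrier is the 4-pyridyl member's in the gas phase and in the conductor-like model of acetonitrile.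

How often such an estimate holds was counted on some computed cases of the class; for further cases it may hold less often.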